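`C[C-:8](O)/[NH+:5]=[CH:4]\[C:1](C)(N)[CH3:6]`

We are at the board with a single step, and the bonds we have to deal with are these: C8-C6 has to be made and C6-C1 has to be broken. Let us write the reaction out in full and read it slowly: `C[C-:8](O)/[NH+:5]=[CH:4]\[C:1](C)(N)[CH3:6]>>C[C:8](O)([NH:5]/[CH:4]=[C:1](/C)N)[CH3:6]`.

We start on the left. C8 carries a methyl group, a hydroxyl group and the formal negative charge, and it is bonded to N5. N5 carries one hydrogen and the formal positive charge, and it is doubly bonded to C4. C4 carries one hydrogen and is joined to C1. C1 carries an amino group and two methyl groups, and one of those two methyl groups is C6.

Now we read the right side. C6 is bonded to C8, and C8 holds two methyl groups, the hydroxyl group and N5. Both formal charges are gone. C1 keeps its amino group and its other methyl group, and C1-C4 rises to a double bond while C4-N5 drops to a single bond. C1 and C8 are linked through C4 and N5, so the methyl group C6 moves from one end of that chain to the other: one bond forms and one breaks in the same step.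

Two conventions go in the corner of the board for our walk along the path. The level is B3LYP-D3(BJ)/def2-SVP in the gas phase and the energies are given in electronic energy, unless something else is named; a barrier is counted from the minimum at the reactant end of the path. The charges are IAO charges and the bond orders are of Wiberg's kind, in the IAO basis.

We look at C6 and its two partners, C1 and C8. 25% into the stretch of the path in which the bonds change, the electronic energy at B3LYP-D3(BJ)/def2-SVP in the gas phase stands at 44.1 kcal/mol above the minimum at the reactant end of the path; C8-C6 is 2.48 Å long (bond order 0.18), C6-C1 is 2.00 Å long (0.71).

Where does the transition state for the shift of C6 from C1 to C8 lie? The transition state comes at 40% of the stretch of the path in which the bonds change. Judged by how far the bond changes have come, the transition state is central.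

How high does that transition state for C6 stand? The calculation gives a 49.0 kcal/mol barrier in electronic energy above the minimum at the reactant end of the path at B3LYP-D3(BJ)/def2-SVP in the gas phase. Beside it stands a 49.4 kcal/mol barrier in electronic energy above the minimum at the reactant end of the path at ωB97M-V/def2-TZVP//B3LYP-D3(BJ)/def2-SVP in the gas phase. The path runs in one stage.

We look once more at C8-C6 and C6-C1. 76% into the stretch of the path in which the bonds change, the electronic energy at B3LYP-D3(BJ)/def2-SVP in the gas phase stands at 24.7 kcal/mol above the minimum at the reactant end of the path; C8-C6 is 2.08 Å long (bond order 0.78), C6-C1 is 2.49 Å long (0.07).

At 76% of that stretch the path is not yet at its end: the energy there lies 67.0 kcal/mol above the minimum at the product end of the path. The calculation finds a -42.3 kcal/mol reaction energy in electronic energy between the minima at the two ends of the path at B3LYP-D3(BJ)/def2-SVP in the gas phase.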